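Student: When somebody quotes the barrier of this cycloaddition, which number do they mean?

Tutor: Start with the drawn structures. The nitrile oxide `CC[C:1]#[N+:3][O-:6]` has an ethyl group on C1, then N3 with a formal positive charge and O6 with a formal negative one. In the quinone `O=C1C=CC(=O)[C:8](F)=[CH:5]1` the double bond C8-C5 lies between the two carbonyl carbons of a six-membered ring; C8 bears the fluorine and C5 a hydrogen. C1-C8 forms and O6-C5 forms, and the reacting atoms make a ring of five at the transition state. The product is `CCC1=NO[C@@H]2C(=O)C=CC(=O)[C@]12F`.

From the structures alone, the forecaster reasoned that an alkene flanked by two carbonyl groups and bearing fluorine should be a willing partner for the dipole. It thought that the small ethyl group would neither help nor hamper the approach. It expected the fluorine on C8, a carbon left without hydrogen, to hamper the new bond there and to offset part of the activation. For the reaction energy, the forecaster argued that two pi bonds would be traded for two sigma bonds, and that only some conjugation of the quinone would be given up.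

Now a convention is needed: unless something else is named, an energy here is an electronic energy at ωB97M-V/def2-TZVP on geometries from B3LYP-D3(BJ)/def2-SVP in the gas phase, and a barrier is counted from the separated molecules. In that convention the saddle point stands at a barrier in electronic energy above the separated molecules at ωB97M-V/def2-TZVP//B3LYP-D3(BJ)/def2-SVP in the gas phase that comes to 10.9 kcal/mol. On the height of the climb: the blind forecast of 12.0 kcal/mol for the barrier in electronic energy above the separated molecules at ωB97M-V/def2-TZVP//B3LYP-D3(BJ)/def2-SVP in the gas phase was 1.1 kcal/mol too high, which counts as a hit. The way to the product comes out as a -38.5 kcal/mol reaction energy in electronic energy between the separate, relaxed molecules of the two sides at ωB97M-V/def2-TZVP//B3LYP-D3(BJ)/def2-SVP in the gas phase. The blind forecast of -40.0 kcal/mol for the reaction energy in electronic energy between the separate, relaxed molecules of the two sides at ωB97M-V/def2-TZVP//B3LYP-D3(BJ)/def2-SVP in the gas phase was 1.5 kcal/mol too low, which counts as a hit.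

Next, change the kind of energy and keep the zero. With the vibrational ground state included, going from electronic energy to electronic energy with zero-point energy at B3LYP-D3(BJ)/def2-SVP in the gas phase moves the barrier, counted from the separated molecules, by 0.6 kcal/mol, which counts as about the same. One step on, going from electronic energy to enthalpy at B3LYP-D3(BJ)/def2-SVP in the gas phase moves the barrier, counted from the separated molecules, by 0.0 kcal/mol, which counts as about the same. The free energy is another matter: going from electronic energy to free energy (harmonic, 1 atm) at B3LYP-D3(BJ)/def2-SVP in the gas phase raises the barrier, counted from the separated molecules, by 14.1 kcal/mol. The treatment after Grimme lets each vibration's entropy lie between that of a harmonic oscillator and that of a free rotor, closer to the rotor the softer the vibration, while zero-point energy and enthalpy stay harmonic. With it, going from electronic energy to free energy (low modes after Grimme, 1 atm) at B3LYP-D3(BJ)/def2-SVP in the gas phase raises the barrier, counted from the separated molecules, by 14.5 kcal/mol. Changing the standard state as well leads to a barrier in free energy (low modes after Grimme, 1 M) above the separated molecules at ωB97M-V/def2-TZVP//B3LYP-D3(BJ)/def2-SVP in the gas phase that comes to 23.5 kcal/mol.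

Finally, from where do we count? With the other starting point the calculation has a barrier in electronic energy above the complex of the two partners at ωB97M-V/def2-TZVP//B3LYP-D3(BJ)/def2-SVP in the gas phase that comes to 19.3 kcal/mol. In the same treatment of low modes and the same standard state as above, that zero yields a barrier in free energy (low modes after Grimme, 1 M) above the complex of the two partners at ωB97M-V/def2-TZVP//B3LYP-D3(BJ)/def2-SVP in the gas phase that comes to 20.3 kcal/mol.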